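Notes to self on one saddle point and its many barriers. The drawing first: `CS/[CH:5]=[CH:1]/[CH:9]=[CH2:7].CN(C)C(=O)[C:2]#[CH:3]>>CS[C@@H:5]1[CH:1]=[CH:9][CH2:7][CH:3]=[C:2]1C(=O)N(C)C`. C5 carries the methylthio group and sits at one end of the chain C5, C1, C9, C7; C7 at the other end is a methylene end. On the alkyne, C2 carries the dimethylamide group through its carbonyl carbon, and C3 carries a hydrogen and nothing else. The new bonds are C7-C3 and C5-C2, and these close a ring of six atoms: C5, C1, C9, C7, C3, C2. In the drawn product C9-C1 is a double bond, C7-C9 and C1-C5 are single bonds, and C3-C2 is a double bond in the ring.

The step drawn here, read from left to right, is a Diels-Alder reaction with an alkyne as the dienophile. Turning an acyl group about its bond to the alkyne carbon can give more than one saddle point, and only one of them is given here, so its barrier is not shown to be the lowest; a check of eight reactions of amide, aldehyde, trifluoromethyl ketone and diester alkynes (b3lyp-d3bj with def2-svp, up to five starts each) found two to four, the two lowest about the same in height on six, close on two.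

Now the questions for the saddle point in hand. How high is the barrier? Which number do I mean when I say that? What happens to it when the kind of energy changes, and what happens when the level changes? And where does the step end?

Unless something else is named, barriers are counted from the separated molecules and given in electronic energy, in the gas phase, at ωB97M-V/def2-TZVP//B3LYP-D3(BJ)/def2-SVP. The number to start from for this step is a 15.1 kcal/mol barrier in electronic energy above the separated molecules at ωB97M-V/def2-TZVP//B3LYP-D3(BJ)/def2-SVP in the gas phase.

Now the kinds of energy, one at a time. Zero-point energy is the vibrational energy that a molecule keeps even at absolute zero. With that term included, the step has a 16.7 kcal/mol barrier in electronic energy with zero-point energy above the separated molecules at ωB97M-V/def2-TZVP//B3LYP-D3(BJ)/def2-SVP in the gas phase. Next comes enthalpy, with a 15.8 kcal/mol barrier in enthalpy above the separated molecules at ωB97M-V/def2-TZVP//B3LYP-D3(BJ)/def2-SVP in the gas phase. Free energy is the next stop, and there the step has a 31.4 kcal/mol barrier in free energy (harmonic, 1 atm) above the separated molecules at ωB97M-V/def2-TZVP//B3LYP-D3(BJ)/def2-SVP in the gas phase. Switching the treatment of the low modes brings a 31.5 kcal/mol barrier in free energy (low modes after Grimme, 1 atm) above the separated molecules at ωB97M-V/def2-TZVP//B3LYP-D3(BJ)/def2-SVP in the gas phase. The standard state is the remaining switch. The harmonic treatment then comes to a 29.5 kcal/mol barrier in free energy (harmonic, 1 M) above the separated molecules at ωB97M-V/def2-TZVP//B3LYP-D3(BJ)/def2-SVP in the gas phase. The low-mode treatment comes to a 29.6 kcal/mol barrier in free energy (low modes after Grimme, 1 M) above the separated molecules at ωB97M-V/def2-TZVP//B3LYP-D3(BJ)/def2-SVP in the gas phase.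

Back to electronic energy for the levels of theory, with the geometries held fixed. Level after level on the same structures (the saddle point and the minima on both sides, from B3LYP-D3(BJ)/def2-SVP), the barrier in electronic energy above the separated molecules in the gas phase reads 6.7 kcal/mol at B3LYP-D3(BJ)/def2-SVP, 12.7 kcal/mol at M06-2X/6-311+G(d,p), 14.8 kcal/mol at ωB97X-D/6-311+G(d,p), 12.2 kcal/mol at ωB97X-D/def2-SVP and 15.1 kcal/mol at ωB97M-V/def2-TZVP. Taking the shifts one at a time, set against B3LYP-D3(BJ)/def2-SVP, M06-2X/6-311+G(d,p)//B3LYP-D3(BJ)/def2-SVP raises the barrier, counted from the separated molecules, by 6.0 kcal/mol; both barriers are in electronic energy in the gas phase. For the next functional and basis, set against B3LYP-D3(BJ)/def2-SVP, ωB97X-D/6-311+G(d,p)//B3LYP-D3(BJ)/def2-SVP raises the barrier, counted from the separated molecules, by 8.1 kcal/mol; both barriers are in electronic energy in the gas phase. For the remaining pairing of functional and basis, set against B3LYP-D3(BJ)/def2-SVP, ωB97X-D/def2-SVP//B3LYP-D3(BJ)/def2-SVP raises the barrier, counted from the separated molecules, by 5.5 kcal/mol; both barriers are in electronic energy in the gas phase.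

Where does the step lead? The path has a reaction energy of -58.9 kcal/mol in electronic energy between the minima at the two ends of the path at B3LYP-D3(BJ)/def2-SVP in the gas phase. It also has a reaction energy of -59.3 kcal/mol in electronic energy between the minima at the two ends of the path at ωB97M-V/def2-TZVP//B3LYP-D3(BJ)/def2-SVP in the gas phase.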